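`C[C:7]#[N+:1][N-:5][C:2](c1ccc(F)cc1)=[C:3](C)[CH3:6]`

A methyl group sits on C7, the nitrile carbon, and N1 next to it carries the positive formal charge. N5 carries the negative formal charge and is bonded to C2, which bears a para-fluorophenyl group. C3 bears two methyl groups; the reacting one has C6 as its carbon and H6 among its three hydrogens. The step as drawn is `C[C:7]#[N+:1][N-:5][C:2](c1ccc(F)cc1)=[C:3](C)[CH3:6]>>C/[CH:7]=[N:1]/[N:5]=[C:2](/c1ccc(F)cc1)[C:3](C)=[CH2:6]`.

The step drawn here, read from left to right, is a [1,6] shift of hydrogen from a methyl group, cis to the dipole on the far carbon of the vinyl group, to the nitrile carbon of an N-vinyl nitrile imine, giving an azine. This shift is one of two rival steps of this nitrile imine, and this calculation does not show it to beat the other, ring closure to a 4H-pyrazole.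

What is the molecule on the left? It is the nitrile imine: the chain of C7, N1 and N5 is the dipole, and C2 and C3 are the vinyl group on N5. C7 has two bonded partners, N1 and the carbon of its methyl group.

What is the molecule on the right? It is the azine, with N1 and N5 at its centre, and neither nitrogen carries a formal charge. C7 has three bonded partners: N1, the carbon of its methyl group, and the former H6. C6 is a methylene end on C3, with two hydrogens.

Which bonds are new and which are gone? H6-C7 forms and H6-C6 breaks, as H6 passes from C6 to C7. Among the heavy atoms, C6-C3 rises to a double bond, and so does C2-N5. C3-C2 drops to a single bond. N1-C7, triple on the left, is double on the right.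

Reaction energies are differences between the reactant and the product, each at its lowest located minimum; the energies are electronic, in the gas phase; the geometries come from B3LYP-D3(BJ)/def2-SVP and stay the same at both levels. For this step the calculation gives a reaction energy of -21.2 kcal/mol at B3LYP-D3(BJ)/def2-SVP and of -22.2 kcal/mol at B3LYP-D3(BJ)/def2-TZVP: the reaction energy shifts by -1.0 kcal/mol. In this class, with 99 steps counted, shifts run from -1.9 kcal/mol to -0.7 kcal/mol in eight cases of ten, with a median of -1.4 kcal/mol; this step is not among those counted; it lies inside that span. For a further step of this class, the class's rule gives that step's reaction energy at B3LYP-D3(BJ)/def2-TZVP as the one at B3LYP-D3(BJ)/def2-SVP less 1.4 kcal/mol, allowing 0.7 kcal/mol (how far that span reaches from its median); what the margin covers is the shift's spread among the counted steps, not the error of either level. On this step: -21.2 kcal/mol less 1.4 kcal/mol gives -22.6 kcal/mol, where B3LYP-D3(BJ)/def2-TZVP gives -22.2 kcal/mol, 0.4 kcal/mol away, inside the margin; taken over unchanged, the value at B3LYP-D3(BJ)/def2-SVP would lie 1.0 kcal/mol from the one at B3LYP-D3(BJ)/def2-TZVP.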